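Start with what the drawings settle before trusting anything else. The acetoxy member `[CH2:4]=[CH:7]/[CH:1]=[CH:9]\[CH:3]=[CH:5]/OC(C)=O` and the chloro member `[CH2:4]=[CH:7]/[CH:1]=[CH:9]\[CH:3]=[CH:5]/Cl` share one triene chain and differ in the group on C5. That carbon is a terminus of the chain, and it gains a bond: C4-C5 forms and closes the ring, as in `CC(=O)O/[CH:5]=[CH:3]\[CH:9]=[CH:1]/[CH:7]=[CH2:4]>>CC(=O)O[C@H:5]1[CH2:4][CH:7]=[CH:1][CH:9]=[CH:3]1`. The changed group therefore sits directly on a reacting atom. C4-C7, C1-C9 and C3-C5 each drop to a single bond, while C7-C1 and C9-C3 each rise to a double bond.

What should an oxygen on C5 do that a chlorine would not? The forecaster reasoned that the acetoxy oxygen would donate its lone pair into the developing cyclic array better than chlorine. It argued that the lone pairs of chlorine would be more diffuse and would overlap poorly with the carbon framework. It assumed that the inductive pull of the two groups would be comparable. The forecaster argued that the size of the ester group should not favour the chloro member either, its outer atoms being free to rotate away from C4. The forecaster expected the acetoxy member to have the lower barrier, and it guessed a size for the gap.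

What follows is electronic energy at ωB97M-V/def2-TZVP on geometries from B3LYP-D3(BJ)/def2-SVP in the gas phase wherever nothing else is named, with each barrier counted from the reactant at its lowest located minimum. The blind forecast that the acetoxy member would have the lower barrier holds: the barrier in electronic energy above the reactant at its lowest located minimum at ωB97M-V/def2-TZVP//B3LYP-D3(BJ)/def2-SVP in the gas phase for the acetoxy member, 34.9 kcal/mol, is lower than that for the chloro member, 36.7 kcal/mol. On the size of the gap, the blind forecast of 1.5 kcal/mol for the gap by which the acetoxy member would lie below the other, both barriers taken in electronic energy above the reactant at its lowest located minimum at ωB97M-V/def2-TZVP//B3LYP-D3(BJ)/def2-SVP in the gas phase, came out 0.3 kcal/mol too small, which counts as a hit. Taken as the effect of the one change on C5, the barrier in electronic energy above the reactant at its lowest located minimum at ωB97M-V/def2-TZVP//B3LYP-D3(BJ)/def2-SVP in the gas phase of the acetoxy member lies 1.8 kcal/mol below that of the chloro member.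

What has to be known next is what each transition state looks like. The changed group stands on C5. The bond to ask about is C4-C5. The bond orders are of Wiberg's kind, in the IAO basis, at B3LYP-D3(BJ)/def2-SVP. The share of its change in bond order that C4-C5 has made at the transition state of the chloro member, 38%, and that at the transition state of the acetoxy member, 39%, are about the same. And where on the path do the two saddle points stand? The transition state is early in both members.

Where does the step end? For the closed ring `Cl[C@H]1C=CC=CC1` the calculation gives a reaction energy of -20.5 kcal/mol in electronic energy between the separate, relaxed molecules of the two sides at ωB97M-V/def2-TZVP//B3LYP-D3(BJ)/def2-SVP in the gas phase for the chloro member. The acetoxy ring `CC(=O)O[C@@H]1C=CC=CC1` comes to a reaction energy of -19.5 kcal/mol in electronic energy between the separate, relaxed molecules of the two sides at ωB97M-V/def2-TZVP//B3LYP-D3(BJ)/def2-SVP in the gas phase for the acetoxy member.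

One check remains for a sceptic: what do the barriers look like with the method that made the geometries? The barrier in electronic energy above the reactant at its lowest located minimum at B3LYP-D3(BJ)/def2-SVP in the gas phase for the chloro member, 34.8 kcal/mol, and that for the acetoxy member, 33.9 kcal/mol, are about the same.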